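The bonds to make and to break can be read from the labels of this reaction: `C[C:6](=[S:9])[O:2][c:5]1ccccc1Oc1ccccc1>>C[C:6]([S:9][c:5]1ccccc1Oc1ccccc1)=[O:2]`. The step drawn here, read from left to right, is a 1,3 shift of an aryl group from oxygen to sulfur in O-aryl thiono compounds. C5-S9 is the bond to make and C5-O2 is the bond to break, with C5 a carbon of an aromatic ring in both molecules. The reactant `C[C:6](=[S:9])[O:2][c:5]1ccccc1Oc1ccccc1` is a thiono ester of acetic acid. Its thiono carbon, C6, carries a methyl group, a double bond to S9 and a single bond to O2. O2 bridges the ring and the thiono carbon, bonded to both C5 and C6, while S9 is bonded to C6 alone. The ring carbon C5 has two ring neighbours, and one of them carries a phenoxy group, whose ether oxygen links this ring to a further benzene ring. The bonds at C6 have to change as well: O2-C6 rises to a double bond and C6-S9 drops to a single bond. The product `C[C:6](=[O:2])[S:9][c:5]1ccccc1Oc1ccccc1` is a thiol ester of acetic acid. New in it is the bond from the ring carbon C5 to S9, which now bridges the ring and C6, and O2, bonded to C6 alone, is the oxygen of a carbonyl group. Barriers from the reactant at its lowest located minimum, in electronic energy, in the gas phase, on geometries optimised at B3LYP-D3(BJ)/def2-SVP. From M06-2X/def2-TZVP to ωB97M-V/def2-TZVP this step's barrier goes from 47.3 kcal/mol to 44.1 kcal/mol: by -3.2 kcal/mol. That move has a median of -2.6 kcal/mol in its class (253 steps computed alike) and runs from -2.8 kcal/mol to -2.4 kcal/mol in eight of ten: this step lies under the lower end of that span. For a next step of this class computed alike, add the class's median to its barrier at M06-2X/def2-TZVP and allow 0.2 kcal/mol either way for the barrier at ωB97M-V/def2-TZVP: eight of ten or more of the steps counted came within the allowance. If nothing is added, this step's barrier at M06-2X/def2-TZVP is 3.2 kcal/mol off the one at ωB97M-V/def2-TZVP; after the median is added the sum, 44.7 kcal/mol, stands 0.6 kcal/mol away, outside the allowance. This step is itself among the 253 steps counted.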